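Let us put the reaction on the board and be clear about what the forecaster could see. It had the two drawn structures, the list of bonds that change, the method and the question. It had no energy, no geometry, no frequency.

The starting material is `OC/[CH:4]=[CH:9]/COC/[CH:3]=[CH:5]/[CH:6]=[CH2:8]`, one open chain. On one side of the ether oxygen sits a diene running C3, C5, C6, C8, with C8 as its free methylene end. On the other side sits the alkene C4-C9, and C4 carries the hydroxymethyl group. The product is `OC[C@@H:4]1[CH2:8][CH:6]=[CH:5][C@@H:3]2COC[C@H:9]21`. Two bonds form, C8-C4 and C3-C9. That closes a six-membered carbocycle. The ether link between C3 and C9 closes with it into a five-membered ring containing the oxygen, fused to the new cyclohexene. C8-C6 drops to a single bond, C5-C3 drops to a single bond, C4-C9 drops to a single bond, and C6-C5 rises to a double bond. The path we are asking about is the trans one.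

Now the reasoning from the structures alone. The forecaster reasoned that neither the diene nor the alkene carries a group that would pair them as strong donor and acceptor. It expected no electronic help for the barrier from that side. The forecaster thought that the short tether would help by holding the partners close, but that it should also cost something in a tight trans arrangement. From this it expected a barrier somewhat above that of a comparable cycloaddition free of such a tether.

On the geometry, the forecaster argued that C3 and C9 each bear a tether carbon, so that this contact should be the longer of the two forming bonds. The forecaster judged that the unsubstituted end C8 could come close to C4, so that C8-C4 should be the shorter one. It expected the trans arrangement to widen that difference. The forecaster concluded that the transition state should be central, neither early nor late.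

We turn to the computed saddle point, beginning with geometry. It is a proper first-order saddle point with a single imaginary frequency of 448i cm-1, and the path runs in one stage. At the free end of the diene the optimised structure has C8-C4 at 2.36 Å at the transition state. The forecast of 2.18 Å for C8-C4 was 0.18 Å too short. At the tethered end we find C3-C9 at 2.16 Å. For this contact, the forecast of 2.32 Å for C3-C9 was 0.16 Å too long. Side by side, C8-C4 at the transition state, 2.36 Å, is longer than C3-C9, 2.16 Å.

How much bonding is there at those distances? A word on definitions: bond orders are Wiberg bond orders in the IAO basis and charges are IAO charges, at B3LYP-D3(BJ)/def2-SVP. The two new contacts show a C8-C4 bond order of 0.33 at the transition state and a C3-C9 bond order of 0.36, and the bond order of C8-C4 at the transition state, 0.33, and that of C3-C9, 0.36, are about the same. Inside the diene, the calculation finds a C8-C6 bond order of 1.53 at the transition state, a C5-C3 bond order of 1.47 and a C6-C5 bond order of 1.36, and the alkene has a C4-C9 bond order of 1.49. As a measure of progress, the two forming bonds have made 35% of their change in bond order on average. On where the saddle point lies along the path, the blind forecast that the transition state would be central does not hold: this is an early transition state.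

Then the energies, and for these we need the convention: the level is ωB97M-V/def2-TZVP//B3LYP-D3(BJ)/def2-SVP in the gas phase and the energies are given in electronic energy, unless something else is named; a barrier is counted from the reactant at its lowest located minimum. The ring closure comes with a reaction energy in electronic energy between the separate, relaxed molecules of the two sides at ωB97M-V/def2-TZVP//B3LYP-D3(BJ)/def2-SVP in the gas phase that comes to -36.3 kcal/mol. The climb to the trans saddle point comes out as a 27.6 kcal/mol barrier in electronic energy above the reactant at its lowest located minimum at ωB97M-V/def2-TZVP//B3LYP-D3(BJ)/def2-SVP in the gas phase. The blind forecast of 28.0 kcal/mol for the barrier in electronic energy above the reactant at its lowest located minimum at ωB97M-V/def2-TZVP//B3LYP-D3(BJ)/def2-SVP in the gas phase was 0.4 kcal/mol too high, which counts as a hit.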